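`C[C:3]1=[CH:9][CH2:7][S:4](=O)(=O)[CH2:5][CH:2]=[C:6]1C#N>>C/[C:3]([CH:9]=[CH2:7])=[C:6](\C#N)[CH:2]=[CH2:5].O=[S:4]=O`

`C[C:3]1=[CH:9][CH2:7][S:4](=O)(=O)[CH2:5][CH:2]=[C:6]1C(F)(F)F>>C/[C:3]([CH:9]=[CH2:7])=[C:6](\C(F)(F)F)[CH:2]=[CH2:5].O=[S:4]=O`

Read from left to right, both reactions drawn here are of one class: each is a cheletropic loss of sulfur dioxide from a 2,7-dihydrothiepine 1,1-dioxide to a hexa-1,3,5-triene whose middle double bond is cis along the chain.

The cyano member carries a cyano group on C6, the trifluoromethyl member a trifluoromethyl group on the same atom, and the two structures are alike everywhere else. Each reactant is a seven-membered ring of six carbon atoms and one sulfur atom: S4 bears two oxygen atoms and is bonded to the methylene carbons C5 and C7, and C5 continues through C2, C6, C3 and C9 back to C7. The ring double bonds are C6-C2 and C9-C3, and C3 bears a methyl group. In both reactions C7-S4 and C5-S4 break, and the ring opens at the sulfur atom. No atoms that were apart become bonded. Along the carbon chain, C6-C2 and C9-C3 each drops to a single bond, while C7-C9, C3-C6 and C2-C5 each rises to a double bond. The changed group sits on C6, an end of two of these carbon-carbon bonds, and C6 holds no bond to sulfur: it stands two bonds from C5, through C2, and three bonds from C7, through C3 and C9. The products are sulfur dioxide and an open-chain triene running from C5 to C7, with the methyl group on C3 and the varied group on C6.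

Electronic energy and the gas phase apply to every barrier here; the zero of both barriers is the reactant at its lowest located minimum; which barrier is the lower is said only for gaps over 1.0 kcal/mol; the energies at both levels rest on the geometries optimised at B3LYP-D3(BJ)/def2-SVP.

At B3LYP/def2-SVP one finds a barrier of 19.8 kcal/mol for the cyano member and of 21.9 kcal/mol for the trifluoromethyl member: the cyano member has the lower barrier, by 2.1 kcal/mol.

The barriers at B3LYP-D3(BJ)/def2-SVP are 21.3 kcal/mol for the cyano member and 23.5 kcal/mol for the trifluoromethyl member: the cyano member has the lower barrier, by 2.2 kcal/mol.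

Between B3LYP/def2-SVP and B3LYP-D3(BJ)/def2-SVP the two barriers move by +1.5 kcal/mol (the cyano member) and +1.6 kcal/mol (the trifluoromethyl member); taken as the trifluoromethyl member's barrier less the cyano member's, the gap is +2.1 kcal/mol at B3LYP/def2-SVP and +2.2 kcal/mol at B3LYP-D3(BJ)/def2-SVP, a move of 0.1 kcal/mol.

With 128 pairs of 92 reactions of this class counted, a single barrier moves by a median of 1.6 kcal/mol, the gap of a pair by a median of 0.2 kcal/mol, signs left aside; eight of ten gaps stay within 0.7 kcal/mol; 60 of the pairs have a gap that is called at B3LYP/def2-SVP: at B3LYP-D3(BJ)/def2-SVP the order is kept in 59 of these, turned round in none and too close to call in 1; this pair is among those counted.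

Should a further pair of this class come up, carry the gap over from B3LYP/def2-SVP to B3LYP-D3(BJ)/def2-SVP unchanged and allow 0.7 kcal/mol, which covers eight cases of ten; a single barrier is another matter: its median move, 1.6 kcal/mol, is at least twice the gap's, 0.2 kcal/mol; none of these numbers says how accurate either level is.

The gap of this pair moves by 0.1 kcal/mol, which lies within the 0.7 kcal/mol that covers eight cases of ten; the pair's order holds: the cyano member has the lower barrier at B3LYP/def2-SVP and at B3LYP-D3(BJ)/def2-SVP.

How often such an estimate holds was counted on some computed cases of the class; for further cases it may hold less often.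

On the same geometries the more reliable ωB97M-V/def2-TZVP gives barriers of 37.7 kcal/mol for the cyano member and 40.3 kcal/mol for the trifluoromethyl member.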